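`c1ccc([C:8]#[N+:6][CH2-:5])cc1.C[C@@H](Br)[CH:9]=[O:4]`

A phenyl ring sits on C8 of the nitrile ylide `c1ccc([C:8]#[N+:6][CH2-:5])cc1`, and C5 at the other end of the ylide is a methylene carbon with a formal negative charge, while N6 between them bears the formal positive charge. The partner is the aldehyde `C[C@@H](Br)[CH:9]=[O:4]`: C9 carries one hydrogen and is double-bonded to O4, and its neighbour on the other side is a stereocentre bearing bromine, a methyl group and a hydrogen. The product is `C[C@@H](Br)[C@@H:9]1[C:8](c2ccccc2)=[N:6][CH2:5][O:4]1`. As drawn, from left to right, this step is a 1,3-dipolar cycloaddition of a nitrile ylide to a carbonyl group.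

Two bonds are new on the product side. C8-C9 forms between the carbon bearing the phenyl ring and the carbonyl carbon, and C5-O4 forms between the methylene carbon and the carbonyl oxygen. C9-O4 drops to a single bond. The carbon-nitrogen triple bond of the ylide is drawn as a double bond in the product, and the two formal charges are gone. The product contains a five-membered ring of C9, C8, N6, C5 and O4, in which the methylene carbon stands between nitrogen and oxygen. C9 is now a stereocentre, bearing hydrogen, O4, C8 and the bromine-bearing carbon.

Electronic energies in the gas phase are used throughout; by reaction energy is meant the difference between the separate, relaxed molecules of the two sides; the geometries come from B3LYP-D3(BJ)/def2-SVP and stay the same at both levels. This step's reaction energy reads -57.4 kcal/mol at B3LYP-D3(BJ)/def2-SVP and -53.1 kcal/mol at B3LYP-D3(BJ)/def2-TZVP: the reaction energy shifts by +4.3 kcal/mol. For this class (51 counted steps), the shift has a median of +4.8 kcal/mol, eight of ten from +3.8 kcal/mol to +7.0 kcal/mol; this step, one of those counted, lies inside that span. Given a further step of the class, add 4.8 kcal/mol to the value at B3LYP-D3(BJ)/def2-SVP, and the result estimates its reaction energy at B3LYP-D3(BJ)/def2-TZVP, with a margin of 2.2 kcal/mol, that span's farthest reach from its median; that margin is on the change of level alone. This step by the rule: -57.4 kcal/mol plus 4.8 kcal/mol comes to -52.6 kcal/mol, where B3LYP-D3(BJ)/def2-TZVP gives -53.1 kcal/mol, 0.5 kcal/mol away, inside the margin. For steps of this kind the more reliable ωB97M-V/def2-TZVP puts the reaction energy about 11 kcal/mol lower than B3LYP-D3(BJ)/def2-TZVP does, which would make it about -64 kcal/mol for this step.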